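`FC(F)(F)[C:6]([O:3][CH2:1][C:8](Cl)=[CH2:4])=[NH:5]`

A trifluoromethyl group sits on C6 and a chlorine on C8 in the reaction as drawn: `FC(F)(F)[C:6]([O:3][CH2:1][C:8](Cl)=[CH2:4])=[NH:5]>>FC(F)(F)[C:6](=[O:3])[NH:5][CH2:4][C:8](Cl)=[CH2:1]`. The step drawn here, read from left to right, is a [3,3]-sigmatropic rearrangement of an allylic imidate to an amide (the Overman type).

What is the reactant? It is an open chain, the imidate, with no ring drawn in it. C6 carries the trifluoromethyl group, a double bond to N5 and a single bond to O3. N5 bears one hydrogen. O3 is bonded to C1, a methylene carbon, and C1 is bonded to C8. C8 is the middle carbon of the allyl unit: it bears the chlorine and a double bond to C4, a methylene carbon at the end of the chain.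

Which atoms take part? There are six, in the chain N5, C6, O3, C1, C8, C4. At the saddle point these six atoms form a ring, in a chair. The bond from C6 to the trifluoromethyl group stays as drawn, and so does the bond from C8 to the chlorine. No hydrogen moves.

Which bonds change? One bond forms and one breaks: N5-C4 forms, and O3-C1 breaks. C6-O3 rises to a double bond, and N5-C6 drops to a single bond. In the allyl unit, C1-C8 rises to a double bond, and C8-C4 drops to a single bond.

What is new in the product? It is the amide. N5 now bears C4, C6 and its hydrogen, O3 is a carbonyl oxygen on C6, and C1 is now the methylene carbon at the end of the chain.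

On geometries from B3LYP-D3(BJ)/def2-SVP throughout: electronic energies in the gas phase, with barriers from the reactant at its lowest located minimum. 41.2 kcal/mol at M06-2X/def2-TZVP, 39.2 kcal/mol at ωB97M-V/def2-TZVP: this step's barrier moves by -2.0 kcal/mol between the two. For that change the class's median is -2.1 kcal/mol over 85 steps computed alike; eight of ten lie between -3.0 kcal/mol and -1.4 kcal/mol; this step lies inside that span. What to allow for on a next step of this class computed alike: 0.9 kcal/mol around the barrier at M06-2X/def2-TZVP with the class's median added, as in eight of ten or more of these steps. On this step itself 41.2 kcal/mol with the median added gives 39.1 kcal/mol, 0.1 kcal/mol from the 39.2 kcal/mol at ωB97M-V/def2-TZVP: within that allowance.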